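Start with what sits on the reacting atoms in `CC(C)[C:7]#[N+:3][O-:9].Cl[C:6]#[CH:1]>>CC(C)[c:7]1[n:3][o:9][cH:1][c:6]1Cl`. C7 carries an isopropyl group and is triple-bonded to N3 as drawn. N3 bears the formal positive charge, and O9, bonded to N3, bears the formal negative charge. In the other molecule, C6 carries the chlorine atom, C1 carries a hydrogen atom, and these two carbons are joined by a triple bond.

What must change between the two sides of the arrow? Two bonds form: C7-C6 and O9-C1. Every atom of both molecules stays in the product, a five-membered ring of C7, N3, O9, C1 and C6. The isopropyl group stands on C7 and the chlorine atom on the neighbouring C6. As drawn, from left to right, this step is a 1,3-dipolar cycloaddition of a nitrile oxide to an alkyne.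

What structures carry the energies? At the saddle point of this step, the reacting atoms form a ring of five atoms. That saddle point and the minima on both sides were optimised at B3LYP-D3(BJ)/def2-SVP. Every other level below is a single point on those geometries: the structures stay and the energy is taken anew.

The open questions concern energies alone. How far does the barrier differ from level to level, and in which direction? How high is it at each level? What is the reaction energy at each? The setting, unless another is named: electronic energy, B3LYP-D3(BJ)/def2-SVP, the gas phase, with a barrier measured from the separated molecules.

Take the basis set first, and ask what a single point with another basis set does to the barrier. With B3LYP-D3(BJ)/def2-SVP as the reference, B3LYP-D3(BJ)/def2-TZVP//B3LYP-D3(BJ)/def2-SVP gives a barrier, counted from the separated molecules, that is 3.2 kcal/mol higher, in electronic energy in the gas phase.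

What does the next single point do to that same barrier? With B3LYP-D3(BJ)/def2-SVP as the reference, B3LYP/6-31G(d)//B3LYP-D3(BJ)/def2-SVP gives a barrier, counted from the separated molecules, that is 5.0 kcal/mol higher, in electronic energy in the gas phase.

And the third single point, which shares its basis set with the one just named? With B3LYP-D3(BJ)/def2-SVP as the reference, M06-2X/6-31G(d)//B3LYP-D3(BJ)/def2-SVP gives a barrier, counted from the separated molecules, that is 4.1 kcal/mol higher, in electronic energy in the gas phase.

With the shifts settled, how high is the barrier itself? The optimisation yields a 10.1 kcal/mol barrier at B3LYP-D3(BJ)/def2-SVP in the gas phase, in electronic energy, above the separated molecules. The first single point gives a 13.3 kcal/mol barrier at B3LYP-D3(BJ)/def2-TZVP//B3LYP-D3(BJ)/def2-SVP in the gas phase, in electronic energy, above the separated molecules. The second comes to a 15.1 kcal/mol barrier at B3LYP/6-31G(d)//B3LYP-D3(BJ)/def2-SVP in the gas phase, in electronic energy, above the separated molecules. The third stands at a 14.2 kcal/mol barrier at M06-2X/6-31G(d)//B3LYP-D3(BJ)/def2-SVP in the gas phase, in electronic energy, above the separated molecules.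

The other end of the path remains: what separates the two starting molecules from the ring as drawn? The same four levels answer in the same order. The optimisation yields a -85.2 kcal/mol reaction energy at B3LYP-D3(BJ)/def2-SVP in the gas phase, in electronic energy, between the separate, relaxed molecules of the two sides. The first single point gives a -78.8 kcal/mol reaction energy at B3LYP-D3(BJ)/def2-TZVP//B3LYP-D3(BJ)/def2-SVP in the gas phase, in electronic energy, between the separate, relaxed molecules of the two sides. The second comes to a -83.1 kcal/mol reaction energy at B3LYP/6-31G(d)//B3LYP-D3(BJ)/def2-SVP in the gas phase, in electronic energy, between the separate, relaxed molecules of the two sides. The third stands at a -91.9 kcal/mol reaction energy at M06-2X/6-31G(d)//B3LYP-D3(BJ)/def2-SVP in the gas phase, in electronic energy, between the separate, relaxed molecules of the two sides.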